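How high is the barrier when an aryl bromide meets a copper amidate complex carrying bipyridine? The drawing sets out the step: `N#Cc1ccc(C(=O)N2CCC[C@H]2c2cc[c:2]([Br:1])cc2)cc1.[Cu:3]<-1([N:4]2CCCC2=O)<-[n]2ccccc2-c2[n]1cccc2>>[Cu:3]<-1(<-[n]2c(-c3cccc[n]31)cccc2)([c:2]1ccc(cc1)[C@@H]1CCCN1C(=O)c1ccc(C#N)cc1)([N:4]1C(CCC1)=O)[Br:1]`. What happens here is the cleavage of an aryl-halogen bond at a neutral copper complex, an oxidative addition. At the start Cu3 holds bipyridine and a deprotonated pyrrolidinone. A neural network potential named OrbMol v2 gave energies and structures. The bipyridine holds Cu3 through both of its ring nitrogens, and the lactam ring holds it through N4. In the aryl bromide, C2 sits in a benzene ring whose opposite carbon bears a pyrrolidine ring through the carbon next to its nitrogen, and that nitrogen carries a para-cyanobenzoyl group as an amide. At the start the two drawn molecules form a single complex. At the start the aryl halide lies beside the complex and is not bound to Cu3, so the barrier holds its whole approach. As drawn, Cu3-C2 and Cu3-Br1 form, and C2-Br1 breaks. In the end structure the bipyridine and N4 remain on Cu3 beside the new groups. The complex was taken as a singlet throughout.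

The forecaster saw the structures, the type of step, the method and a remark on the start, but no number. The forecaster read Cu3 as an electron-rich centre, pushed by the anionic amidate at N4, yet judged that its filled, contracted d shell resisted reaching the trivalent state, and it looked for a high barrier. It saw only an alkyl-type group opposite C2, which gave that carbon almost no electronic activation, while the distant cyanobenzoyl amide did not conjugate with the ring and mattered mainly through attractions that might stabilise the starting minimum and raise the apparent barrier. A bromide seemed harder to cleave than an iodide, and in the gas phase nothing around the complex eased the charge separation as electron density moved from Cu3 into the carbon-bromine antibonding orbital. The forecaster pictured the end as a crowded trivalent copper species, clearly uphill, with the strong carbon-bromine bond poorly repaid by weak bonds to copper, and it allowed only a modest barrier for the reverse step. With so endothermic a step, it placed the saddle point late, with Cu3-C2 nearly formed and C2-Br1 substantially stretched.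

OrbMol v2 was fitted to ωB97M-V/def2-TZVPD; a small network trained at that level on similar steps corrected its electronic energies. Zero-point energy is left out of the electronic energies. The measure is gas-phase electronic energy, from the starting minimum, save where noted. The computation returns a barrier of 35.4 kcal/mol in electronic energy. A single arrangement and conformer of the partners was followed, and a lower one is not ruled out. Alongside it stands a free energy barrier of 33.6 kcal/mol at 298 K and one atmosphere (Grimme's treatment of low modes). Thermal terms were taken from the potential without the correction. The second minimum sits 23.8 kcal/mol above the first in electronic energy, and in free energy at 298 K the end lies at 21.7 kcal/mol against the start. The step also carries a return barrier of 11.6 kcal/mol in electronic energy.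

The distances trace the path of the aryl group onto the metal. C2-Br1 is 1.90 Å at the outset, 2.21 Å at the top and 3.10 Å at the finish. Cu3-C2 passes from 2.05 Å at the top to 1.89 Å at the finish, and Cu3-Br1 is 2.39 Å at the top and 2.36 Å at the finish. At the top Cu3-N4 is 1.96 Å, at the finish 1.89 Å. At the top the angle C2-Cu3-Br1 is 59°, at the finish 93°, and the angle N4-Cu3-C2 is 97° at the top and 79° at the finish.

The forecast can now be set beside these results, energies first and distances after them. The guess for the barrier in electronic energy, 31.0 kcal/mol, came out 4.4 kcal/mol too low. On end minus start in electronic energy the forecaster said 13.0 kcal/mol, which is 10.8 kcal/mol too low. The guess of 1.98 Å for Cu3-C2 at the transition state proved 0.07 Å too short. On C2-Br1 in the transition state the forecaster gave 2.22 Å, which is 0.01 Å too long.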